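`C[N:6]([C:3](OCC#N)=[O:1])[Si:8](C)(C)C`

Let us begin at the board with the atoms around the silicon. Si8 carries three methyl groups and is bonded to N6. N6 also bears a methyl group and is bonded to C3. C3 holds O1 as a carbonyl oxygen, and its third neighbour is an oxygen that bears a cyanomethyl group, with the cyano group at the far end of that chain. Here is the step as we draw it: `C[N:6]([C:3](OCC#N)=[O:1])[Si:8](C)(C)C>>C/[N:6]=[C:3](\OCC#N)[O:1][Si:8](C)(C)C`. The step drawn here, read from left to right, is a 1,3-shift of a silyl group from nitrogen to oxygen. On the drawing, Si8-O1 forms and Si8-N6 breaks, while N6-C3 rises to a double bond and C3-O1 drops to a single bond.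

The saddle point and the minima on both sides are optimised at B3LYP-D3(BJ)/def2-SVP in gas phase, and every other level is a single point on those geometries. How high is the saddle point at each level? And how far apart do the two sides lie? Before any energy goes on the board, we fix our convention: the level is B3LYP-D3(BJ)/def2-SVP in the gas phase and the energies are given in electronic energy, unless something else is named; a barrier is counted from the reactant at its lowest located minimum.

For the saddle point on its own geometries, the calculation gives a barrier of 26.2 kcal/mol in electronic energy above the reactant at its lowest located minimum at B3LYP-D3(BJ)/def2-SVP in the gas phase. Now the single points. The first of them brings a barrier of 26.8 kcal/mol in electronic energy above the reactant at its lowest located minimum at M06-2X/6-311+G(d,p)//B3LYP-D3(BJ)/def2-SVP in the gas phase. Keeping that functional and taking the other basis set, we find a barrier of 24.6 kcal/mol in electronic energy above the reactant at its lowest located minimum at M06-2X/def2-TZVP//B3LYP-D3(BJ)/def2-SVP in the gas phase. The next functional shows a barrier of 26.3 kcal/mol in electronic energy above the reactant at its lowest located minimum at ωB97X-D/def2-SVP//B3LYP-D3(BJ)/def2-SVP in the gas phase. With its other basis set, we write down a barrier of 25.3 kcal/mol in electronic energy above the reactant at its lowest located minimum at ωB97X-D/def2-TZVP//B3LYP-D3(BJ)/def2-SVP in the gas phase. The remaining single point carries a barrier of 23.7 kcal/mol in electronic energy above the reactant at its lowest located minimum at PBE0-D3(BJ)/def2-TZVP//B3LYP-D3(BJ)/def2-SVP in the gas phase.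

Now the reaction energies, level by level in the same order. We start from a reaction energy in electronic energy between the separate, relaxed molecules of the two sides at B3LYP-D3(BJ)/def2-SVP in the gas phase that comes to 10.8 kcal/mol. Beside it we put a reaction energy in electronic energy between the separate, relaxed molecules of the two sides at M06-2X/6-311+G(d,p)//B3LYP-D3(BJ)/def2-SVP in the gas phase that comes to 10.5 kcal/mol. The next entry on the board is a reaction energy in electronic energy between the separate, relaxed molecules of the two sides at M06-2X/def2-TZVP//B3LYP-D3(BJ)/def2-SVP in the gas phase that comes to 8.2 kcal/mol. Then we note a reaction energy in electronic energy between the separate, relaxed molecules of the two sides at ωB97X-D/def2-SVP//B3LYP-D3(BJ)/def2-SVP in the gas phase that comes to 12.3 kcal/mol. Under that goes a reaction energy in electronic energy between the separate, relaxed molecules of the two sides at ωB97X-D/def2-TZVP//B3LYP-D3(BJ)/def2-SVP in the gas phase that comes to 10.5 kcal/mol. The column closes with a reaction energy in electronic energy between the separate, relaxed molecules of the two sides at PBE0-D3(BJ)/def2-TZVP//B3LYP-D3(BJ)/def2-SVP in the gas phase that comes to 10.4 kcal/mol.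

Let us now set each barrier against the one from the geometry's own level, keeping the same order. To start, going from B3LYP-D3(BJ)/def2-SVP to M06-2X/6-311+G(d,p)//B3LYP-D3(BJ)/def2-SVP, in electronic energy in the gas phase, moves the barrier, counted from the reactant at its lowest located minimum, by 0.6 kcal/mol, which counts as about the same. For the entry beneath it, going from B3LYP-D3(BJ)/def2-SVP to M06-2X/def2-TZVP//B3LYP-D3(BJ)/def2-SVP, in electronic energy in the gas phase, lowers the barrier, counted from the reactant at its lowest located minimum, by 1.6 kcal/mol. On the next line of the board, going from B3LYP-D3(BJ)/def2-SVP to ωB97X-D/def2-SVP//B3LYP-D3(BJ)/def2-SVP, in electronic energy in the gas phase, moves the barrier, counted from the reactant at its lowest located minimum, by 0.1 kcal/mol, which counts as about the same. Then, going from B3LYP-D3(BJ)/def2-SVP to ωB97X-D/def2-TZVP//B3LYP-D3(BJ)/def2-SVP, in electronic energy in the gas phase, moves the barrier, counted from the reactant at its lowest located minimum, by 0.9 kcal/mol, which counts as about the same. And for the remaining entry, going from B3LYP-D3(BJ)/def2-SVP to PBE0-D3(BJ)/def2-TZVP//B3LYP-D3(BJ)/def2-SVP, in electronic energy in the gas phase, lowers the barrier, counted from the reactant at its lowest located minimum, by 2.5 kcal/mol.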